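In `C/[N:8]=[N+:4](\C)[N-:5]C(=O)C(F)(F)F.C=CC[CH:7]=[CH2:6]>>C=CC[C@@H:7]1[N:8](C)[N:4](C)[N:5](C(=O)C(F)(F)F)[CH2:6]1`, which bonds have to be made and which broken? The step drawn here, read from left to right, is a 1,3-dipolar cycloaddition of an azimine to an alkene. Two bonds form, N8-C7 and N5-C6, and none breaks.

Where do these bonds begin? Take the three nitrogens of the azimine in turn. N8 carries a methyl group and is drawn with a double bond to N4. N4 is the middle atom: it carries its own methyl group and the formal positive charge. N5, at the other end, carries the formal negative charge and a trifluoroacetyl group, bonded through the carbonyl carbon.

What about the other molecule? It is a chain of five carbons with a double bond at each end and one methylene group between them. The double bond that reacts is C7-C6. C6 is a terminal methylene end, with two hydrogens. C7 has one hydrogen and carries the allyl group.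

What becomes of the two drawn double bonds at the reacting atoms? N8-N4 drops to a single bond, and C7-C6 drops to a single bond. And what do you get? A five-membered ring of C7, N8, N4, N5 and C6, with three nitrogens in a row and no formal charge on any of them. C7 is a stereocentre in this ring.

The barriers told here are electronic energies, all at B3LYP-D3(BJ)/def2-SVP; each barrier stands above the separated molecules; the geometries are those optimised in the gas phase, and a solvent model enters by single-point energies on them. The path computed for this step runs through the endo saddle point. For this step the calculation gives a barrier of 5.3 kcal/mol in the gas phase and of 11.0 kcal/mol in a conductor-like polarizable continuum model of acetonitrile, a shift of +5.7 kcal/mol with the change of medium. Looking at all 203 counted steps of this class, the same change of medium shifts the barrier by +4.1 kcal/mol in the median, and by +1.7 kcal/mol to +6.3 kcal/mol in eight of ten; this step is one of the counted; it lies within that span. Where a further step of this class comes in, its barrier in the gas phase plus 4.1 kcal/mol stands for the one in the conductor-like model of acetonitrile, plus or minus 2.4 kcal/mol (so far does the span reach from its median); the margin is on the shift alone, not on how true the continuum model is; at 2.4 kcal/mol the margin is over half of the median's 4.1 kcal/mol: the rule says which way the barrier shifts rather than how far. With this step's own numbers the rule reads 5.3 kcal/mol plus 4.1 kcal/mol, or 9.4 kcal/mol; the calculation in the conductor-like model of acetonitrile gives 11.0 kcal/mol; the two lie 1.6 kcal/mol apart, inside the margin; without the 4.1 kcal/mol of the rule the gap is 5.7 kcal/mol. With the geometries unchanged, a better level, ωB97M-V/def2-TZVP, gives this step a gas-phase barrier of 14.8 kcal/mol.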